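How does the methylene carbon next to the isocyanide in this chain get from the nitrogen onto the isocyanide's end carbon, and how high is the climb on the way?

Good question, and we can take it slowly, starting with the molecule at the reactant end of the path, where every bond is as drawn: `CC(=O)N(C)C[CH2:6][N+:7]#[C-:3]`. Read it from the left. An acetyl group sits on a nitrogen that also carries a methyl group, and from that nitrogen a chain of two methylene carbons runs out. The outer methylene carbon is C6. C6 is bonded to N7, N7 is joined to C3 by a triple bond, and C3 is the terminal atom. N7 carries a formal positive charge and C3 a formal negative charge. In this molecule C3 has no bond to C6.

Now put both sides of the step next to each other: `CC(=O)N(C)C[CH2:6][N+:7]#[C-:3]>>CC(=O)N(C)C[CH2:6][C:3]#[N:7]`. The step drawn here, read from left to right, is a rearrangement of an isocyanide to a nitrile. On the right C6 is bonded to C3, C3 is joined to N7 by a triple bond, and N7 is the terminal atom, with the formal charges gone. Compare the two sides atom by atom and two bonds differ: C6-C3 forms and C6-N7 breaks. The rest of the chain, the amide included, is drawn the same on both sides.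

Three questions are open. How high is the climb from the reactant end? Where on the path does the transition state lie? And what do the two changing bonds look like at that place?

To talk about heights and bonds we need two conventions. For the energies, the level is B3LYP-D3(BJ)/def2-SVP in the gas phase and the energies are given in electronic energy, unless something else is named; a barrier is counted from the minimum at the reactant end of the path. For the bonds, the bond orders are of Wiberg's kind, in the IAO basis and the charges are IAO charges.

Now walk along the path with two distances in view, the one between C6 and C3 and the one between C6 and N7. Read them side by side. In the calculation, at 2% of the stretch of the path in which the bonds change the electronic energy at B3LYP-D3(BJ)/def2-SVP in the gas phase is 19.1 kcal/mol above the minimum at the reactant end of the path, with C6-C3 at 2.30 Å (bond order 0.06), C6-N7 at 1.48 Å (0.92).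

Keep those two values in mind and walk on towards the top of the climb. Where does the transition state lie? The transition state lies at 58% of the stretch of the path in which the bonds change. Judged by how far the bond changes have come, the transition state is central, and the path has a single stage.

How high is that top? The climb comes out as a 43.2 kcal/mol barrier in electronic energy above the minimum at the reactant end of the path at B3LYP-D3(BJ)/def2-SVP in the gas phase. Beside it stands a 37.6 kcal/mol barrier in electronic energy above the minimum at the reactant end of the path at ωB97M-V/def2-TZVP//B3LYP-D3(BJ)/def2-SVP in the gas phase.

Now back to the molecule. The atom to look at is C6, the one atom that both changing bonds share. What do C6-C3 and C6-N7 look like at the saddle point? In that structure, at 58% of the stretch of the path in which the bonds change the electronic energy at B3LYP-D3(BJ)/def2-SVP in the gas phase is 43.2 kcal/mol above the minimum at the reactant end of the path, with C6-C3 at 1.81 Å (bond order 0.54), C6-N7 at 1.86 Å (0.45).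

At 58% of that stretch the path is not yet at its end: the energy there lies 63.4 kcal/mol above the minimum at the product end of the path. The step carries a -20.2 kcal/mol reaction energy in electronic energy between the minima at the two ends of the path at B3LYP-D3(BJ)/def2-SVP in the gas phase.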